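`C/[N+:9]([CH2-:8])=[CH:3]/C#N.C/[CH:2]=[CH:1]/C=O`

A cyano group sits on C3 of `C/[N+:9]([CH2-:8])=[CH:3]/C#N`, with one hydrogen beside it, and a methyl group sits on N9, which joins C3 to the methylene end C8. In `C/[CH:2]=[CH:1]/C=O` a methyl group sits on C2 and an aldehyde group on C1, and each of these two carbons carries one hydrogen. The product as drawn is `C[N:9]1[CH2:8][C@@H:1](C=O)[C@H:2](C)[C@@H:3]1C#N`. As drawn, from left to right, this step is a 1,3-dipolar cycloaddition of an azomethine ylide to an alkene. The ylide is drawn with a formal positive charge on N9 and a formal negative charge on C8, and N9 carries a double bond to C3. Its reacting atoms form the chain C3, N9, C8, with C3 and C8 as the two ends. Across the double bond to N9, the cyano group stands trans to the methyl group on N9, and so cis to C8. The alkene supplies C1 and C2, and its methyl group and aldehyde group stand trans across their double bond. The carbon-oxygen double bond of the aldehyde group and the cyano group are drawn unchanged on both sides. Two bonds form: C3-C2 forms between the cyano-bearing end of the ylide and the methyl-bearing alkene carbon, and C8-C1 forms between the methylene end and the aldehyde-bearing alkene carbon. C2-C1 and N9-C3 each drop to a single bond. The transition state has the endo shape, with the aldehyde's carbonyl group s-cis to the reacting C2-C1 double bond. The new bonds close a five-membered ring of N9, C8, C1, C2 and C3 that carries no formal charge, and C1, C2 and C3 each now bear four different groups. Gas phase, electronic energies, barriers from the complex of the two partners; the geometries come from B3LYP-D3(BJ)/def2-SVP. The two molecules first bind to a complex that lies 11.2 kcal/mol below them at B3LYP-D3(BJ)/def2-SVP; the saddle point lies above that complex and 7.3 kcal/mol below the separated molecules: hence the barriers here count from the complex. Keep basis-set superposition in mind: with a double-zeta basis, partners that sit close use each other's basis functions, so the complex and the saddle point both come out a few kcal/mol too low relative to the separated molecules. +0.5 kcal/mol: by so much this step's barrier moves from B3LYP-D3(BJ)/def2-SVP, 3.9 kcal/mol, to ωB97M-V/def2-TZVP, 4.4 kcal/mol. Of its class 308 steps are computed alike: for them that move has a median of +1.5 kcal/mol, and eight of ten lie between +0.4 kcal/mol and +2.5 kcal/mol: this step lies inside that span. In eight of ten or more of these steps the class's median, added to the barrier at B3LYP-D3(BJ)/def2-SVP, gave the barrier at ωB97M-V/def2-TZVP to within 1.1 kcal/mol: on a next step of the class computed alike allow for that much. On this step itself 3.9 kcal/mol with the median added gives 5.4 kcal/mol, 1.0 kcal/mol from the 4.4 kcal/mol at ωB97M-V/def2-TZVP: within that allowance; taken as it is, the barrier at B3LYP-D3(BJ)/def2-SVP misses that at ωB97M-V/def2-TZVP by 0.5 kcal/mol; this step is itself among the 308 steps counted.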